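Two bonds have to change in `C[B@@H-:8](c1cccc(Cl)c1)[N+:7](C)=[CH2:5]>>C[B:8](c1cccc(Cl)c1)[N:7](C)[CH3:5]`: H8-C5 forms and B8-H8 breaks. On the left, B8 bears H8, a methyl group and a chlorine-substituted benzene ring, and carries a formal negative charge; N7 bears a methyl group and the methylene end C5, and carries a formal positive charge. C5-N7 drops to a single bond, and the product has neither formal charge.

As drawn, from left to right, this step is a hydride shift from boron to carbon in the Lewis adduct of a borane and an imine. The step starts from the Lewis adduct of the borane and the imine, and the B-N bond stays; the saddle point and the path are computed here for that adduct alone, in the gas phase.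

One saddle point connects these two structures, yet its height can be quoted as several numbers. Which kind of energy is meant, how far does the figure move from one kind to the next, and from which starting point is it counted?

The setting, unless another is named: electronic energy, ωB97M-V/def2-TZVP//B3LYP-D3(BJ)/def2-SVP, the gas phase, with a barrier measured from the reactant at its lowest located minimum. The calculation arrives at a 29.6 kcal/mol barrier at ωB97M-V/def2-TZVP//B3LYP-D3(BJ)/def2-SVP in the gas phase, in electronic energy, above the reactant at its lowest located minimum. Zero-point energy is the next term to enter, and with it the step shows a 28.0 kcal/mol barrier at ωB97M-V/def2-TZVP//B3LYP-D3(BJ)/def2-SVP in the gas phase, in electronic energy with zero-point energy, above the reactant at its lowest located minimum. Passing to enthalpy, the climb comes out as a 27.9 kcal/mol barrier at ωB97M-V/def2-TZVP//B3LYP-D3(BJ)/def2-SVP in the gas phase, in enthalpy, above the reactant at its lowest located minimum. Free energy is next, and its harmonic form gives a 28.5 kcal/mol barrier at ωB97M-V/def2-TZVP//B3LYP-D3(BJ)/def2-SVP in the gas phase, in free energy (harmonic, 1 atm), above the reactant at its lowest located minimum.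

The treatment of low modes after Grimme gives each vibration an entropy between that of a harmonic oscillator and that of a free rotor, closer to the rotor the softer the vibration, while zero-point energy and enthalpy stay harmonic. With that treatment, the saddle point stands at a 28.2 kcal/mol barrier at ωB97M-V/def2-TZVP//B3LYP-D3(BJ)/def2-SVP in the gas phase, in free energy (low modes after Grimme, 1 atm), above the reactant at its lowest located minimum.

The standard state is the last term on this road. Taken at the other standard state, the harmonic form gives a 28.5 kcal/mol barrier at ωB97M-V/def2-TZVP//B3LYP-D3(BJ)/def2-SVP in the gas phase, in free energy (harmonic, 1 M), above the reactant at its lowest located minimum. The treatment after Grimme gives a 28.2 kcal/mol barrier at ωB97M-V/def2-TZVP//B3LYP-D3(BJ)/def2-SVP in the gas phase, in free energy (low modes after Grimme, 1 M), above the reactant at its lowest located minimum.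

The level of the geometry tells some of the same replacements as shifts of the barrier. The barrier, counted from the reactant at its lowest located minimum, falls by 1.6 kcal/mol when electronic energy with zero-point energy takes the place of electronic energy at B3LYP-D3(BJ)/def2-SVP in the gas phase. The barrier, counted from the reactant at its lowest located minimum, falls by 1.7 kcal/mol when enthalpy takes the place of electronic energy at B3LYP-D3(BJ)/def2-SVP in the gas phase. The barrier, counted from the reactant at its lowest located minimum, falls by 1.4 kcal/mol when free energy (low modes after Grimme, 1 atm) takes the place of electronic energy at B3LYP-D3(BJ)/def2-SVP in the gas phase.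

The barriers so far all share their starting point. A second starting point stands beside it, and from that one the climb comes out as a 29.1 kcal/mol barrier at ωB97M-V/def2-TZVP//B3LYP-D3(BJ)/def2-SVP in the gas phase, in electronic energy, above the minimum at the reactant end of the path.

What remains is where the step leads. The step has a reaction energy of -31.5 kcal/mol at ωB97M-V/def2-TZVP//B3LYP-D3(BJ)/def2-SVP in the gas phase, in electronic energy, between the minima at the two ends of the path. The calculation also gives a reaction energy of -32.4 kcal/mol at B3LYP-D3(BJ)/def2-SVP in the gas phase, in electronic energy, between the minima at the two ends of the path.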